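In `C[N-:6][N+:5]#[C:7]C(F)(F)F.C[C:1]([N+](=O)[O-])=[CH2:2]>>C[N:6]1[N:5]=[C:7](C(F)(F)F)[CH2:2][C@@:1]1(C)[N+](=O)[O-]`, the bonds to be made are C7-C2 and N6-C1, and the bonds drawn with reduced order on the right are C7-N5 and C2-C1. The step drawn here, read from left to right, is a 1,3-dipolar cycloaddition of a nitrile imine to an alkene.

The nitrile imine `C[N-:6][N+:5]#[C:7]C(F)(F)F` brings a chain of three reacting atoms: N6, N5 and C7. N6 bears a methyl group and a formal negative charge. N5 bears a formal positive charge and is joined to C7 by a triple bond. C7 carries the trifluoromethyl group. The alkene `C[C:1]([N+](=O)[O-])=[CH2:2]` brings two reacting atoms. C1 carries a methyl group and a nitro group, and C2 is a methylene end with two hydrogens and no other substituent.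

As drawn, each end of the three-atom chain meets one end of the alkene. The carbon end, C7, which holds the trifluoromethyl group, meets the methylene end, C2, and C7-C2 forms. The nitrogen end, N6, which holds its methyl group, meets the substituted carbon, C1, and N6-C1 forms as the second new bond. C2-C1 drops to a single bond, and C7-N5 drops to a double bond. At the saddle point the reacting atoms form a ring of five atoms.

The product `C[N:6]1[N:5]=[C:7](C(F)(F)F)[CH2:2][C@@:1]1(C)[N+](=O)[O-]` is a five-membered ring of N6, N5, C7, C2 and C1. Neither ring nitrogen bears a formal charge any more. C1 now bears four different substituents, among them the methyl and nitro groups, and is drawn as a single configuration.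

Barriers from the complex of the two partners, in electronic energy, in the gas phase, on geometries optimised at B3LYP-D3(BJ)/def2-SVP. The two molecules first bind to a complex that lies 7.2 kcal/mol below them at M06-2X/def2-TZVP; from the separated molecules the saddle point stands at 1.1 kcal/mol: the barriers here count from the complex, where the climb starts. At M06-2X/def2-TZVP this step's barrier is 8.3 kcal/mol, at ωB97M-V/def2-TZVP 7.7 kcal/mol: a move by -0.6 kcal/mol. Eight of ten of the 285 steps of its class computed alike show a move between -1.4 kcal/mol and -0.5 kcal/mol, with a median of -1.0 kcal/mol: this step lies inside that span. A next step of this class computed alike: its barrier at M06-2X/def2-TZVP plus the class's median, give or take 0.5 kcal/mol, is what to expect at ωB97M-V/def2-TZVP: it held in eight of ten or more of these steps. For this step too the sum came within the allowance: 7.3 kcal/mol, 0.4 kcal/mol from its barrier at ωB97M-V/def2-TZVP; with nothing added the two barriers lie 0.6 kcal/mol apart; this step is itself among the 285 steps counted.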